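What does this step do, `[H]/[N:3]=[C:6]([C:2](C)=O)/[CH:7]=[C:9](/C)O>>C[C:2](=O)[C:9](C)(O)[CH:7]=[C:6]=[NH:3]`, and how high is its barrier?

Working from the structures alone, the forecaster pictured a shift of the acetyl group across three atoms: its carbonyl carbon C2 would leave C6 and land on C9, with C7 in between.

Let us check that against the drawing, one atom at a time. On the left, C6 carries a double bond to N3, a single bond to C2 and a single bond to C7. C7 is double-bonded to C9, and C9 bears a methyl group and a hydroxyl group. On the right, C2 sits on C9, which now bears four single bonds: to C2, to C7, to its methyl group and to its hydroxyl group. C6 stands between C7 and N3 with a double bond on each side. So one bond forms and one breaks: the new bond C2-C9 forms and C2-C6 breaks. Along the chain, C6-C7 rises to a double bond and C9-C7 drops to a single bond. The acetyl group keeps its methyl group and its oxygen throughout.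

Now follow the forecaster's reasoning toward the barrier. It reasoned that such a migration would be costly, since the moving carbon would have to be partly bonded to both ends at once. It judged a four-membered cyclic arrangement of C2, C6, C7 and C9 to be electronically poor for a carbonyl carbon in transit. The forecaster inferred a figure for the barrier from that cost.

The transition state came next in its thinking. The forecaster reasoned that the product would trade a conjugated system of imine and enol for a ketenimine and an isolated tertiary alcohol. It expected that trade to be unfavourable, and it concluded that the transition state would be late. The forecaster assumed that the forming C2-C9 bond would be the shorter of the two partial bonds at that point, and it guessed a length for each.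

Now we can turn to the calculation, taking the same questions in the same order. What kind of path connects the two ends? The path has a single stage, and its saddle point has a single imaginary frequency of 915i cm-1.

How high is the climb? One convention comes ahead of any energy: unless something else is named, an energy here is an electronic energy at ωB97M-V/def2-TZVP on geometries from B3LYP-D3(BJ)/def2-SVP in the gas phase, and a barrier is counted from the minimum at the reactant end of the path. In the calculation, the barrier in electronic energy above the minimum at the reactant end of the path in the gas phase, always with the saddle point and the minima on both sides as optimised at B3LYP-D3(BJ)/def2-SVP, comes to 82.2 kcal/mol at B3LYP-D3(BJ)/def2-SVP, 79.3 kcal/mol at M06-2X/def2-TZVP and 80.4 kcal/mol at ωB97M-V/def2-TZVP. The blind forecast of 38.0 kcal/mol for the barrier in electronic energy above the minimum at the reactant end of the path at ωB97M-V/def2-TZVP//B3LYP-D3(BJ)/def2-SVP in the gas phase lies 42.4 kcal/mol under the calculated value. For the step as a whole there is a reaction energy in electronic energy between the minima at the two ends of the path at ωB97M-V/def2-TZVP//B3LYP-D3(BJ)/def2-SVP in the gas phase that comes to 13.5 kcal/mol.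

How long are the two bonds at the saddle point? Take the new bond, where the optimised structures have a C2-C9 distance of 1.55 Å at the product end of the path and a C2-C9 distance of 1.89 Å at the transition state. The forecast of 2.06 Å for C2-C9 is 0.17 Å longer than the calculated value. Then take the bond that breaks, with a C2-C6 distance of 1.53 Å at the reactant end of the path and a C2-C6 distance of 1.82 Å at the transition state. The forecast of 2.12 Å for C2-C6 is 0.30 Å longer than the calculated value. Set side by side, C2-C6 at the transition state, 1.82 Å, is shorter than C2-C9, 1.89 Å. The forecaster's guess that the forming C2-C9 bond would be the shorter does not hold.

What remains is the look of the transition state, and for that we need a measure of bonding: the bond orders are of Wiberg's kind, in the IAO basis and the charges are IAO charges, at B3LYP-D3(BJ)/def2-SVP. The calculation finds C2-C9 with a bond order of 0.51 at the transition state and C2-C6 with a bond order of 0.51. The chain of atoms around them has C6-C7 with a bond order of 1.22, C6-N3 with a bond order of 2.04 and C9-C7 with a bond order of 1.11.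

The three carbons involved in the shift can be followed as well. C2, the atom in transit, carries a charge of 0.37 e on C2 at the reactant end of the path and a charge of 0.30 e on C2 at the transition state. C6 has a charge of 0.11 e on C6 at the reactant end of the path and a charge of 0.15 e on C6 at the transition state. C9 has a charge of 0.27 e on C9 at the reactant end of the path and a charge of 0.20 e on C9 at the transition state.

How far have the two main bonds come? C2-C9 has covered 55% of the way to its product bond order, and C2-C6 has covered 49% of the way to its product bond order. The motion at the saddle point can be divided up too: of the stretching of the two forming and breaking bonds in the imaginary mode, C2-C9 makes up 50%, and of the stretching of the two forming and breaking bonds in the imaginary mode, C2-C6 makes up 50%. On average the two forming and breaking bonds stand at 52% of their change in bond order at the transition state. On the place of the saddle point along the path, the blind forecast that the transition state would be late does not hold: the transition state is central.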